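Which bonds have to be made and broken in `C1C[C:3](=[CH2:5])[C:7]1=[CH2:4].COCC[CH:9]=[O:2]>>COCC[C@H:9]1[CH2:4][C:7]2=[C:3](CC2)[CH2:5][O:2]1`? C4-C9 forms and C5-O2 forms: two new bonds, both to the carbonyl group of the aldehyde. C9-O2 drops to a single bond, C3-C5 and C4-C7 each drop to a single bond, and C7-C3 rises to a double bond. C3 and C7 are neighbours in the four-membered ring, and each carries a methylene end: C5 on C3, C4 on C7. As drawn, from left to right, this step is a hetero-Diels-Alder reaction of a diene with a heterodienophile.

What has to be known about the saddle point itself? Its reacting atoms are C4, C7, C3, C5, O2 and C9, and there they form a ring of six atoms; its shape is exo. The saddle point and the minima on both sides were optimised at B3LYP-D3(BJ)/def2-SVP, and every other level below is a single point on those geometries. A barrier is always a barrier at some level. How high is this one at the level of its geometry, and how far does the number depend on the level?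

An energy needs its setting. The setting, unless another is named: electronic energy, B3LYP-D3(BJ)/def2-SVP, the gas phase, with a barrier measured from the separated molecules. Where the geometries were found, the calculation gives a barrier of 23.1 kcal/mol in electronic energy above the separated molecules at B3LYP-D3(BJ)/def2-SVP in the gas phase. And the two sides of the step? They stand at a reaction energy of -20.8 kcal/mol in electronic energy between the separate, relaxed molecules of the two sides at B3LYP-D3(BJ)/def2-SVP in the gas phase.

Is that barrier tied to the basis set? Only the basis set changes at the next level, which brings a barrier of 26.2 kcal/mol in electronic energy above the separated molecules at B3LYP-D3(BJ)/def2-TZVP//B3LYP-D3(BJ)/def2-SVP in the gas phase. Its companion is a reaction energy of -14.2 kcal/mol in electronic energy between the separate, relaxed molecules of the two sides at B3LYP-D3(BJ)/def2-TZVP//B3LYP-D3(BJ)/def2-SVP in the gas phase. Set against B3LYP-D3(BJ)/def2-SVP, B3LYP-D3(BJ)/def2-TZVP//B3LYP-D3(BJ)/def2-SVP raises the barrier, counted from the separated molecules, by 3.1 kcal/mol; both barriers are in electronic energy in the gas phase.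

What of a different functional? It enters here in two basis sets. The first returns a barrier of 24.7 kcal/mol in electronic energy above the separated molecules at M06-2X/6-31G(d)//B3LYP-D3(BJ)/def2-SVP in the gas phase. Beside it stands a reaction energy of -28.3 kcal/mol in electronic energy between the separate, relaxed molecules of the two sides at M06-2X/6-31G(d)//B3LYP-D3(BJ)/def2-SVP in the gas phase. Set against B3LYP-D3(BJ)/def2-SVP, M06-2X/6-31G(d)//B3LYP-D3(BJ)/def2-SVP raises the barrier, counted from the separated molecules, by 1.6 kcal/mol; both barriers are in electronic energy in the gas phase.

The second basis set brings a barrier of 27.9 kcal/mol in electronic energy above the separated molecules at M06-2X/def2-TZVP//B3LYP-D3(BJ)/def2-SVP in the gas phase. The two sides of the step then stand at a reaction energy of -23.0 kcal/mol in electronic energy between the separate, relaxed molecules of the two sides at M06-2X/def2-TZVP//B3LYP-D3(BJ)/def2-SVP in the gas phase. Set against B3LYP-D3(BJ)/def2-SVP, M06-2X/def2-TZVP//B3LYP-D3(BJ)/def2-SVP raises the barrier, counted from the separated molecules, by 4.8 kcal/mol; both barriers are in electronic energy in the gas phase.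

One functional remains to be asked. For the saddle point it returns a barrier of 22.8 kcal/mol in electronic energy above the separated molecules at PBE0-D3(BJ)/def2-TZVP//B3LYP-D3(BJ)/def2-SVP in the gas phase. Its companion is a reaction energy of -25.1 kcal/mol in electronic energy between the separate, relaxed molecules of the two sides at PBE0-D3(BJ)/def2-TZVP//B3LYP-D3(BJ)/def2-SVP in the gas phase. Set against B3LYP-D3(BJ)/def2-SVP, PBE0-D3(BJ)/def2-TZVP//B3LYP-D3(BJ)/def2-SVP moves the barrier, counted from the separated molecules, by 0.3 kcal/mol: the two values count as about the same; both barriers are in electronic energy in the gas phase.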